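In `c1ccc([C:1]#[N+:8][S-:7])cc1` a phenyl ring sits on C1, and the chain runs on through N8 to S7. In the alkene `C/[CH:9]=[CH:4]\OC(F)(F)F` a methyl group sits on C9, and C4 bears an oxygen that carries a trifluoromethyl group. The reaction as drawn is `c1ccc([C:1]#[N+:8][S-:7])cc1.C/[CH:9]=[CH:4]\OC(F)(F)F>>C[C@@H:9]1[C:1](c2ccccc2)=[N:8][S:7][C@@H:4]1OC(F)(F)F`: C1-C9 forms, S7-C4 forms, and the alkene carbons end up in the new ring. That ring has five members.

The two members differ in one group. The trifluoromethoxy group on C4 is replaced by a methoxy group in `C/C=C\OC`, and all else stays as drawn. The changed group therefore stands directly on an atom that gains a bond.

What should this change do to the barrier? From the structures one would expect the group to act on the frontier orbitals of the alkene and on the charge at the transition state. The forecaster reasoned that a methoxy group would be a strong donor, and that it would stabilise cationic character developing at C4. It reasoned that the trifluoromethyl group would pull density off the oxygen lone pairs, and that the alkene would then be less nucleophilic. The forecaster expected the methoxy member to have the lower barrier, and it judged that the reactive dipole would damp the gap.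

Unless something else is named, an energy here is an electronic energy at ωB97M-V/def2-TZVP on geometries from B3LYP-D3(BJ)/def2-SVP in the gas phase and a barrier is counted from the separated molecules. On the order of the two barriers: the blind forecast that the methoxy member would have the lower barrier holds: the barrier in electronic energy above the separated molecules at ωB97M-V/def2-TZVP//B3LYP-D3(BJ)/def2-SVP in the gas phase for the methoxy member, 9.1 kcal/mol, is lower than that for the trifluoromethoxy member, 12.9 kcal/mol. The blind forecast of 3.0 kcal/mol for the gap by which the methoxy member would lie below the other, both barriers taken in electronic energy above the separated molecules at ωB97M-V/def2-TZVP//B3LYP-D3(BJ)/def2-SVP in the gas phase, came out 0.8 kcal/mol too small, which counts as a hit. Set side by side, the barrier in electronic energy above the separated molecules at ωB97M-V/def2-TZVP//B3LYP-D3(BJ)/def2-SVP in the gas phase of the trifluoromethoxy member lies 3.8 kcal/mol above that of the methoxy member. A second pair of barriers stands beside these: the barrier in electronic energy above the separated molecules at B3LYP-D3(BJ)/def2-SVP in the gas phase for the methoxy member, 3.5 kcal/mol, is lower than that for the trifluoromethoxy member, 8.1 kcal/mol.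

Where on the path do the two saddle points stand? The transition state is early in both members.

What do the forming bonds look like there? By bond order is meant the Wiberg bond order in the IAO basis, at B3LYP-D3(BJ)/def2-SVP. The changed group stands on C4. The bond to ask about then is S7-C4. S7-C4 at the transition state of the methoxy member, 2.95 Å, is longer than that bond at the transition state of the trifluoromethoxy member, 2.74 Å. The other forming bond is C1-C9. The two members are about the same in the C1-C9 distance and the mean share of their change in bond order that the two forming bonds have made, all at the transition state.

How evenly do the two bonds change in each member? The synchronicity at the transition state of the trifluoromethoxy member, 0.91, is larger than that at the transition state of the methoxy member, 0.77.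

Where does the step end? The reaction energy in electronic energy between the separate, relaxed molecules of the two sides at ωB97M-V/def2-TZVP//B3LYP-D3(BJ)/def2-SVP in the gas phase for the methoxy member, -49.7 kcal/mol, and that for the trifluoromethoxy member, -49.3 kcal/mol, are about the same.

Does the S7-C4 distance at the transition state go along with the barrier in this pair?

In this pair the lower barrier in electronic energy above the separated molecules at ωB97M-V/def2-TZVP//B3LYP-D3(BJ)/def2-SVP in the gas phase goes with the longer S7-C4 distance at the transition state.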